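Bonds to make and break, read off `COC[N+:7]([B-:2](Cl)(Cl)[CH2:1][CH:5]=[CH2:4])=[CH2:3]>>COC[N:7]([B:2](Cl)Cl)[CH2:3][CH2:4][CH:5]=[CH2:1]`: C4-C3 has to form, C1-B2 has to break.

As drawn, from left to right, this step is a transfer of the allyl group from boron to the imine carbon within the adduct of an allylborane with an imine, over a ring of six, giving an aminoborane.

Left side. The reactant `[CH2:4]=[CH:5][CH2:1][B-:2](Cl)(Cl)[N+:7](=[CH2:3])COC` is a single molecule carrying two formal charges, plus on N7 and minus on B2. C3 is a methylene end, double-bonded to N7. A methoxymethyl group sits on N7, and two chlorines sit on B2, which is four-coordinate here. The allyl chain starts at C1, the methylene bonded to boron, and runs through C5 to C4, a terminal methylene; its double bond lies between C5 and C4.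

Right side. The product `[CH2:1]=[CH:5][CH2:4][CH2:3][N:7](COC)[B:2](Cl)Cl` is again a single molecule, now with no formal charges anywhere, and B2 is three-coordinate. C3 is still a methylene, but it is now bonded to C4, and the chain ends at C1 as a terminal methylene, with no bond to boron left. Carbon C4, the alkene end on the left, is the one that ends up attached to the imine carbon.

Three more drawn changes go with this. N7-C3 drops to a single bond. C4-C5 drops to a single bond, and C5-C1 rises to a double bond. The reacting ring holds B2, N7, C3, C4, C5 and C1, and its transition state is a chair.

The geometries, the harmonic frequencies and the energies all come from one level, B3LYP-D3(BJ)/def2-SVP in the gas phase; the two reaction energies told here are taken between the reactant and the product, each at its lowest located minimum, as the product side's energy less the reactant side's; throughout this class one molecule becomes another; the free energies refer to 298.15 K and to ideal gases at 1 atm each; by the entropy term is meant minus the temperature times the step's change of entropy: plus where entropy falls, minus where it rises. The correction of this step is +1.0 kcal/mol: its reaction energy is -22.9 kcal/mol in electronic energy and -21.9 kcal/mol in free energy. The correction splits into +1.5 kcal/mol from zero-point energy and thermal enthalpy and -0.5 kcal/mol from the entropy term. Taking every class together, over 17,607 computed steps in which one molecule becomes another, none larger than 26 non-hydrogen atoms, the median of the corrections is +0.1 kcal/mol and four in five fall between -1.6 kcal/mol and +3.1 kcal/mol; where no class is known, the rule by the count of molecules adds nothing to the electronic reaction energy; keep a margin of 3.0 kcal/mol. Narrowed to this class (192 counted steps) the median correction is +1.5 kcal/mol and four in five fall between +0.5 kcal/mol and +2.6 kcal/mol; the step told here stands inside that range. For a further step of the class: add 1.5 kcal/mol to its electronic reaction energy to obtain the one in free energy; margin 1.1 kcal/mol (that range's widest reach from the median: at least four in five of the counted corrections are inside that margin); what the margin covers is the correction's spread, not the error of a reaction energy; the class's margin, 1.1 kcal/mol, is more than half of its median correction's 1.5 kcal/mol: the class's rule tells the sign of the correction rather than its size. This step by the count of molecules: -22.9 kcal/mol unchanged, against -21.9 kcal/mol from the calculation, a gap of 1.0 kcal/mol, inside the count's margin of 3.0 kcal/mol. By the class's median, -22.9 kcal/mol plus 1.5 kcal/mol, the estimate for this step is -21.4 kcal/mol: a gap of 0.5 kcal/mol to the computed -21.9 kcal/mol, inside the class's margin of 1.1 kcal/mol; here the class's rule comes nearer.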